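The 4-fluorophenyl member: `Fc1ccc([C:7]#[N+:1][CH2-:2])cc1.C[C:4]#[C:5]C(F)(F)F>>C[C:4]1=[C:5](C(F)(F)F)[C:7](c2ccc(F)cc2)=[N:1][CH2:2]1`. The methyl member: `C[C:7]#[N+:1][CH2-:2].C[C:4]#[C:5]C(F)(F)F>>C[C:7]1=[N:1][CH2:2][C:4](C)=[C:5]1C(F)(F)F`.

The pair shown is made of two reactions of a single class: each time, from left to right as drawn, a 1,3-dipolar cycloaddition of a nitrile ylide to an alkyne.

The single change between the two structures is the group on C7: a 4-fluorophenyl group in the 4-fluorophenyl member, a methyl group in the methyl member. On the left-hand side of each reaction stand two molecules. One is the nitrile ylide, a chain of C7, N1 and C2 that holds a carbon-nitrogen triple bond, with a formal positive charge on N1 and a formal negative charge on the methylene end C2. The other is an alkyne, the same in both members, with C4 and C5 as its triple-bonded carbons, a methyl group on C4 and a trifluoromethyl group on C5. On the right-hand side stands a single neutral molecule with a five-membered ring of C7, N1, C2, C4 and C5. Two bonds are new: C7-C5 forms, and C2-C4 forms. No pair of bonded atoms comes apart: C5-C4, triple on the left-hand side, is double on the right-hand side, and the carbon-nitrogen triple bond appears as a carbon-nitrogen double bond in the ring. The formal charges of the ylide are gone. On both sides the changed group sits directly on C7, an atom of the new bond C7-C5. On the right-hand side this places it on the ring, next to C5 and N1. In the 4-fluorophenyl member the fluorine stands further off, on the benzene ring position opposite the attachment to C7.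

Either member's reaction energy is a difference between the separate, relaxed molecules of the two sides: right-hand side less left-hand side; two reaction energies within 1.0 kcal/mol of each other are too close to call; otherwise the more negative one is named as the lower; the four reaction energies are electronic energies, computed for the gas phase; at neither level is a structure relaxed again: reactants and products stand as optimised at B3LYP-D3(BJ)/def2-SVP.

At B3LYP-D3(BJ)/def2-SVP, -94.0 kcal/mol is computed as the reaction energy of the 4-fluorophenyl member, -97.1 kcal/mol as that of the methyl member: a difference of 3.1 kcal/mol, and the methyl member lies lower.

At B3LYP-D3(BJ)/def2-TZVP the 4-fluorophenyl member shows a reaction energy of -86.6 kcal/mol, the methyl member one of -90.6 kcal/mol; the difference comes to 4.0 kcal/mol, and the lower value belongs to the methyl member.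

The difference, the methyl member's reaction energy less the 4-fluorophenyl member's, is what a formal exchange would cost or give: the methyl member's reaction forwards together with the 4-fluorophenyl member's backwards.

As the level changes, the 4-fluorophenyl member's reaction energy shifts by +7.4 kcal/mol, the methyl member's by +6.5 kcal/mol; the difference was -3.1 kcal/mol and becomes -4.0 kcal/mol: a change of 0.9 kcal/mol.

For 330 counted pairs from 305 reactions of the class, a reaction energy shifts by 5.7 kcal/mol in the median, a difference by 0.3 kcal/mol (sizes only); eight in ten differences change by 0.6 kcal/mol at most; for the 193 pairs that can be ranked at B3LYP-D3(BJ)/def2-SVP, the ranking at B3LYP-D3(BJ)/def2-TZVP is the same in 174, reversed in none and too close to call in 19; the pairs counted for the class include this pair.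

For one more pair from the class, no correction is applied: the difference at B3LYP-D3(BJ)/def2-SVP is taken over at B3LYP-D3(BJ)/def2-TZVP, and eight times out of ten that misses by 0.6 kcal/mol or less; the ranking is kept in 174 of 193 ranked pairs; one reaction energy alone shifts by 5.7 kcal/mol in the median, at least double the 0.3 kcal/mol of a difference; the counts compare one setting with the other and give no verdict on either level.

In this pair the difference changes by 0.9 kcal/mol, outside the rule's 0.6 kcal/mol; the methyl member stays the lower member, at B3LYP-D3(BJ)/def2-SVP and at B3LYP-D3(BJ)/def2-TZVP.

How often such an estimate holds was counted on some computed cases of the class; for further cases it may hold less often.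

With the geometries unchanged, a better level, ωB97M-V/def2-TZVP, gives reaction energies of -97.1 kcal/mol for the 4-fluorophenyl member and -100.6 kcal/mol for the methyl member.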